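We begin with the ring of five reacting atoms, drawn here for the trifluoromethyl member, `FC(F)(F)[C:1]#[N+:9][O-:4].FC(F)(F)/[N:2]=[CH:5]/c1ccccc1>>FC(F)(F)[C:1]1=[N:9][O:4][C@H:5](c2ccccc2)[N:2]1C(F)(F)F`, and for the hydrogen member, `[CH:1]#[N+:9][O-:4].FC(F)(F)/[N:2]=[CH:5]/c1ccccc1>>FC(F)(F)[N:2]1[CH:1]=[N:9][O:4][C@H:5]1c1ccccc1`. Let us walk round it on the board. C1, N9 and O4 belong to one molecule. N2 and C5 belong to the other, which carries a phenyl ring on C5 and a trifluoromethyl group on N2, and that partner is identical in the two reactions. C1-N2 and O4-C5 are the two new bonds, and they close the ring. N2-C5 drops to a single bond, and C1-N9 drops to a double bond.

One thing differs between the two reactions: the group on C1. It is a trifluoromethyl group in one member and a hydrogen in the other, and it sits directly on a ring atom that gains a bond. That leaves us some questions for the board. What does this swap do to the barrier? Does it touch the new bond at C1, the new bond at O4, or both? How evenly do the bonds change? Where does the step end?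

Barriers are counted from the separated molecules; unless something else is named they are given in electronic energy, in the gas phase, at ωB97M-V/def2-TZVP//B3LYP-D3(BJ)/def2-SVP. In the calculation, going from the hydrogen member to the trifluoromethyl member lowers the barrier in electronic energy above the separated molecules at ωB97M-V/def2-TZVP//B3LYP-D3(BJ)/def2-SVP in the gas phase by 2.2 kcal/mol, from 13.4 kcal/mol to 11.2 kcal/mol.

Now we look at each transition state. The bond orders are of Wiberg's kind, in the IAO basis, at B3LYP-D3(BJ)/def2-SVP. The transition state is early in both members. The group stands on C1. The bond to ask about next is C1-N2, then O4-C5. Setting the two members side by side, the two members are about the same in the mean share of their change in bond order that the two forming bonds have made, the share of its change in bond order that C1-N2 has made and the share of its change in bond order that O4-C5 has made, all at the transition state.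

Within the trifluoromethyl member, which of the two new bonds has come further? In the optimised structure, at the transition state of the trifluoromethyl member, O4-C5 is less advanced than C1-N2. We turn to how evenly each member changes its bonds. Here the synchronicity at the transition state of the hydrogen member, 0.79, is larger than that at the transition state of the trifluoromethyl member, 0.70.

Then we go to where the step ends, at the closed rings of the two products. Between the two sides, the reaction energy in electronic energy between the separate, relaxed molecules of the two sides at ωB97M-V/def2-TZVP//B3LYP-D3(BJ)/def2-SVP in the gas phase for the hydrogen member, -39.0 kcal/mol, is higher than that for the trifluoromethyl member, -40.8 kcal/mol.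

One last pair of barriers goes on the board, for us to set beside the first. The barrier in electronic energy above the separated molecules at B3LYP-D3(BJ)/def2-SVP in the gas phase for the hydrogen member, 9.5 kcal/mol, is higher than that for the trifluoromethyl member, 6.3 kcal/mol.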